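The bonds to be made and broken can be read off the labels in `C[C:7]#[N+:4][S-:6].c1csc([CH:9]=[O:5])c1>>C[C:7]1=[N:4][S:6][O:5][C@@H:9]1c1cccs1`. As drawn, from left to right, this step is a 1,3-dipolar cycloaddition of a nitrile sulfide to a carbonyl group. This way round is one of two ways in which these two partners could add; calculation alone does not settle which way such partners take in an experiment. Two new bonds have to be made: C7-C9, carbon to carbon, and S6-O5, sulfur to oxygen. Nothing has to come apart outright, but two multiple bonds have to give way. C9-O5 drops to a single bond. C7-N4 is drawn triple in the reactant and double in the product. The nitrile sulfide `C[C:7]#[N+:4][S-:6]` has its two reacting ends at C7 and S6, with N4 between them. C7 carries a methyl group, N4 a formal positive charge and S6 a formal negative charge. The aldehyde `[O:5]=[CH:9]c1cccs1` has O5 as its carbonyl oxygen. Its carbonyl carbon C9 carries one hydrogen and a thiophene ring, joined at the ring carbon next to the ring sulfur. In the product `C[C:7]1=[N:4][S:6][O:5][C@@H:9]1c1cccs1`, C7, N4, S6, O5 and C9 make up a five-membered ring with no formal charges. C9 is a stereocentre there, bearing hydrogen, the thiophene ring, O5 and C7, and the drawing gives it one configuration. Every structure stays as optimised in the gas phase; a solvent model changes the energy alone; a barrier is counted from the separated molecules; the barriers told here are electronic energies, all at B3LYP-D3(BJ)/def2-SVP. The barrier of this step is 15.4 kcal/mol in the gas phase, 20.6 kcal/mol in a conductor-like polarizable continuum model of acetonitrile; that makes a shift of +5.2 kcal/mol. Taking the 49 counted steps of the class together, a median shift of +3.8 kcal/mol is found, and a span of +2.1 kcal/mol to +5.4 kcal/mol for eight of ten; this step, itself not counted, lies within that span; this step carries the note above, and most steps with such a note were left out of such counts. As for a further step of this class, its barrier in the gas phase plus 3.8 kcal/mol stands for the one in the conductor-like model of acetonitrile, plus or minus 1.7 kcal/mol, the span's greatest distance from the median; the margin is as wide as the shift scatters in the class and says nothing of a model's accuracy. Taking this step as the case, 15.4 kcal/mol plus 3.8 kcal/mol is 19.2 kcal/mol; computed in the conductor-like model of acetonitrile, the barrier is 20.6 kcal/mol; the two lie 1.4 kcal/mol apart, inside the margin; with nothing added the gap would be 5.2 kcal/mol.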